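What happens to the bonds in `C/C=[C:9](/N)[C:2](=[C:3](N)N)[NH2:6]>>C/C=[C:9](/N)[C:3](N)(N)[C-:2]=[NH2+:6]`, and how far does the barrier of this step depend on the method used to compute it?

Start with what is drawn. The reactant `C/C=[C:9](/N)[C:2]([NH2:6])=[C:3](N)N` has two carbon-carbon double bonds, joined through the single bond between C2 and C9, and it carries four amino groups. C2 bears one of them, through N6, and is double-bonded to C3. C3 bears two amino groups of its own. C9 bears the fourth amino group and is double-bonded to a carbon that carries a methyl group and a hydrogen. No atom in this molecule carries a formal charge.

What is called its class here: steps of two public data sets, computed anew, whose bonds form, break and change in order between the same elements and in the same pattern as this one's.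

Now go across the arrow. C9 starts on C2 and ends on C3: the alkenyl group migrates from one carbon of the C2-C3 double bond to the other. C2-C9 breaks and C3-C9 forms, in the same step. C2-C3 drops to a single bond, and C2-N6 rises to a double bond. At the saddle point C2, C3 and C9 form a three-membered ring, and C2-N6, a bond that changes, lies outside it. No hydrogen changes place: N6 carries two hydrogens on both sides of the arrow.

The product is `C/C=[C:9](/N)[C:3](N)(N)[C-:2]=[NH2+:6]`. What is new in it is a saturated C3, bonded to C9, to C2 and to its two amino groups, and a C2 with two neighbours, C3 and N6. C2 now bears a formal negative charge, and the doubly bonded N6 bears a formal positive charge.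

The geometries come from B3LYP-D3(BJ)/def2-SVP; the barriers, electronic energies in the gas phase, count from the minimum at the reactant end of the path. At M06-2X/def2-TZVP this step's barrier is 66.7 kcal/mol, at ωB97M-V/def2-TZVP 66.0 kcal/mol: a move by -0.7 kcal/mol. For that change the class's median is -0.3 kcal/mol over 116 steps computed alike; eight of ten lie between -1.1 kcal/mol and +0.6 kcal/mol; this step lies inside that span. The class's median move, -0.3 kcal/mol, is small: what counts on a next step of this class computed alike is the allowance: the barrier at M06-2X/def2-TZVP with the median added came within 0.9 kcal/mol of the barrier at ωB97M-V/def2-TZVP in eight of ten or more of these steps. This step's own sum, 66.4 kcal/mol, misses its barrier at ωB97M-V/def2-TZVP by 0.4 kcal/mol: within the allowance; taken as it is, the barrier at M06-2X/def2-TZVP misses that at ωB97M-V/def2-TZVP by 0.7 kcal/mol; this step is one of the 116 steps counted.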